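I start with what the four paths share. Every one of them begins from the same two molecules, `CC[N+:9](=[CH2:4])[O-:5]` and `CO/[CH:3]=[CH:2]/C`. N9 is bonded to both C4 and O5. C3 carries the methoxy group and C2 carries the methyl group. In every path C4 and O5 each bond to one alkene carbon, so two bonds form. C4-N9 drops to a single bond, and C3-C2 drops to a single bond too. At the transition state the reacting atoms form a ring of five atoms. That much is settled.

Now the fork. One pairing puts C2 on O5: `CC[N+:9](=[CH2:4])[O-:5].CO/[CH:3]=[CH:2]/C>>CC[N:9]1[CH2:4][C@H:3](OC)[C@@H:2](C)[O:5]1`. Here C4-C3 and O5-C2 form. The other pairing puts C2 on C4: `CC[N+:9](=[CH2:4])[O-:5].CO/[CH:3]=[CH:2]/C>>CC[N:9]1[CH2:4][C@@H:2](C)[C@H:3](OC)[O:5]1`. Here C4-C2 and O5-C3 form. Each pairing comes in two shapes, endo and exo, named by the methyl group. So I have four names to keep apart: endo and exo methyl-bearing carbon at oxygen, endo and exo methyl-bearing carbon at carbon.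

I write down what is open. What barrier does each path have? Does the pairing or the shape count for more? What goes along with the barrier?

I go to the transition states. For bonds and atoms, the charges are IAO charges and the bond orders are of Wiberg's kind, in the IAO basis, at B3LYP-D3(BJ)/def2-SVP. I begin with the endo methyl-bearing carbon at oxygen path. On average the two forming bonds stand at 42% of their change in bond order at the transition state of the endo methyl-bearing carbon at oxygen path. The transition state of the endo methyl-bearing carbon at oxygen path is central, with a synchronicity of 0.93 at the transition state of the endo methyl-bearing carbon at oxygen path.

Next comes its exo partner. On average the two forming bonds stand at 38% of their change in bond order at the transition state of the exo methyl-bearing carbon at oxygen path. The transition state of the exo methyl-bearing carbon at oxygen path is early, with a synchronicity of 0.89 at the transition state of the exo methyl-bearing carbon at oxygen path.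

I turn to the carbon pairing, endo shape. On average the two forming bonds stand at 35% of their change in bond order at the transition state of the endo methyl-bearing carbon at carbon path. The transition state of the endo methyl-bearing carbon at carbon path is early, with a synchronicity of 0.78 at the transition state of the endo methyl-bearing carbon at carbon path.

Then the exo shape. On average the two forming bonds stand at 37% of their change in bond order at the transition state of the exo methyl-bearing carbon at carbon path. The transition state of the exo methyl-bearing carbon at carbon path is early, with a synchronicity of 0.84 at the transition state of the exo methyl-bearing carbon at carbon path.

Now the heights. I fix the convention: energies are given in electronic energy at ωB97M-V/def2-TZVP//B3LYP-D3(BJ)/def2-SVP in the gas phase and a barrier is counted from the separated molecules, unless something else is named. The calculation lines up the four paths, in rising order of the barrier in electronic energy above the separated molecules at ωB97M-V/def2-TZVP//B3LYP-D3(BJ)/def2-SVP in the gas phase: the endo methyl-bearing carbon at carbon path, 11.9 kcal/mol; the exo methyl-bearing carbon at carbon path, 14.4 kcal/mol; the exo methyl-bearing carbon at oxygen path, 15.7 kcal/mol; the endo methyl-bearing carbon at oxygen path, 20.6 kcal/mol.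

I take the two carbon paths as a pair. The endo methyl-bearing carbon at carbon path is favoured over the exo methyl-bearing carbon at carbon path, of the paths computed. Inside that pair, the barrier in electronic energy above the separated molecules at ωB97M-V/def2-TZVP//B3LYP-D3(BJ)/def2-SVP in the gas phase of the exo methyl-bearing carbon at carbon path lies 2.5 kcal/mol above that of the endo methyl-bearing carbon at carbon path. Across the pairings, the barrier in electronic energy above the separated molecules at ωB97M-V/def2-TZVP//B3LYP-D3(BJ)/def2-SVP in the gas phase of the endo methyl-bearing carbon at carbon path lies 3.8 kcal/mol below that of the exo methyl-bearing carbon at oxygen path. For the two endo paths, the barrier in electronic energy above the separated molecules at ωB97M-V/def2-TZVP//B3LYP-D3(BJ)/def2-SVP in the gas phase of the endo methyl-bearing carbon at oxygen path lies 8.7 kcal/mol above that of the endo methyl-bearing carbon at carbon path.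

I move on to O5, the atom that gets a new bond in every path. The oxygen pairing has O5 with a charge of -0.43 e at the transition state of the endo methyl-bearing carbon at oxygen path and O5 with a charge of -0.45 e at the transition state of the exo methyl-bearing carbon at oxygen path. The carbon pairing has O5 with a charge of -0.51 e at the transition state of the endo methyl-bearing carbon at carbon path and O5 with a charge of -0.49 e at the transition state of the exo methyl-bearing carbon at carbon path. Does the charge on O5 at the transition state go along with the barrier?

Among the four paths, in every pair that differs in both, the lower barrier in electronic energy above the separated molecules at ωB97M-V/def2-TZVP//B3LYP-D3(BJ)/def2-SVP in the gas phase goes with the more negative charge on O5 at the transition state; in two further pairs the barrier differs though that charge does not.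

Now the reaction energies. The calculation places the four in rising order of the reaction energy in electronic energy between the separate, relaxed molecules of the two sides at ωB97M-V/def2-TZVP//B3LYP-D3(BJ)/def2-SVP in the gas phase: the endo methyl-bearing carbon at carbon path, -39.3 kcal/mol, and the exo methyl-bearing carbon at carbon path, -39.3 kcal/mol, about the same; the endo methyl-bearing carbon at oxygen path, -33.2 kcal/mol, and the exo methyl-bearing carbon at oxygen path, -33.2 kcal/mol, about the same. Does the reaction energy go along with the barrier?

Among the four paths, in every pair that differs in both, the lower barrier in electronic energy above the separated molecules at ωB97M-V/def2-TZVP//B3LYP-D3(BJ)/def2-SVP in the gas phase goes with the lower reaction energy between the separate, relaxed molecules of the two sides; in two further pairs the barrier differs though the reaction energy does not.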